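`[Rh+2:5]<-1<-2<-3<-4(<-[n:2]5[nH]c6n(ncc6-c6ccc(cc6)C)c(=O)c5-c5[cH:3]c[nH]n5)([O:1]C(C)=[O:6])<-[cH]5[cH]4[cH]1[cH]2[cH-]53`

The organic partner is a fused system of a six-membered and a five-membered ring, held on Rh5 through the ring nitrogen N2. The carbon beside N2 carries a pyrazole ring, whose carbon C3 bears H3, and the five-membered ring of the fused system carries a methylphenyl group. The step is drawn here: `[Rh+2:5]<-1<-2<-3<-4(<-[n:2]5[nH]c6n(ncc6-c6ccc(cc6)C)c(=O)c5-c5[cH:3]c[nH]n5)([O:1]C(C)=[O:6])<-[cH]5[cH]4[cH]1[cH]2[cH-]53>>[Rh+2:5]<-1<-2<-3<-45(<-[cH]6[cH]4[cH-]1[cH]3[cH]26)(<-[n:2]1c(-c2[c:3]5c[nH]n2)c(=O)n2ncc(-c3ccc(cc3)C)c2[nH]1)<-[O:1]=C(C)[OH:6]`. Arrows mark ligand atoms that lend electrons to the metal, and neighbouring carbons with arrows are held side-on as one unit. In the starting complex Rh5 carries cyclopentadienyl and acetate. It is not drawn, but at the start C3 is in contact with Rh5. In kind, the step is a metalation of an aromatic carbon by rhodium, with the proton passed to a bound carboxylate. As drawn, Rh5-C3 and H3-O6 form, and C3-H3 breaks. Structures and energies were computed with OrbMol v2 (a neural network potential). The complex is a cation with one charge, taken without a counterion. The start is the form with one arm of the carboxylate free, and the cost of getting there from the chelate is left out. Just this one step of the cycle was calculated.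

The forecaster saw the structures, the kind of step and a remark on the starting form, and no number, and took the metal for a cationic half-sandwich centre with a bare cyclopentadienyl ring, fairly electrophilic and not crowded. Joining Rh5 to C3 was judged to give a five-membered metallacycle with little strain, and the existing contact was read as a pre-organised pyrazole ring whose electron-rich carbon already gave density to the cation, with some arenium-like character that acidified H3. With acetate held through O1, O6 remained free and basic and was free to swing toward H3 through a six-membered arrangement, which pointed to an easy concerted deprotonation. The forecaster placed the cost mainly in lost hydrogen bonding, acetate reorientation and the stretching of the bond from C3 to H3. A strong metal-aryl bond was set against the loss of an anionic oxygen donor at the cationic metal, and that balance suggested a mildly exergonic step in electronic energy. The saddle point was pictured as fairly product-like in the metal-carbon bond, as the contact existed beforehand, with the proton roughly midway to O6.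

Along the calculated path, Rh5-C3 goes from 2.43 Å through 2.15 Å at the top to 2.02 Å. The guess for Rh5-C3 at the saddle point, 2.16 Å, came out 0.01 Å too long. At the outset C3-H3 is 1.08 Å, at the top 1.27 Å. For C3-H3 in the transition structure the forecast came to 1.33 Å, 0.06 Å too long. H3-O6 is 1.37 Å at the top and 0.99 Å at the finish. At the finish the acetic acid remains on Rh5 through O1, with the former H3 on O6, and a five-membered ring runs through Rh5, N2, the carbon beside N2, the attached pyrazole carbon and C3. Rh5-O1 moves from 2.02 Å through 2.07 Å at the top to 2.14 Å, and Rh5-N2 passes from 2.14 Å through 2.12 Å at the top to 2.12 Å. The angle C3-H3-O6 measures 174° at the top, and the angle O1-Rh5-C3 is 97° at the top. The angle N2-Rh5-C3 goes from 77° at the top to 77° at the finish.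

OrbMol v2 approximates ωB97M-V/def2-TZVPD; a small network trained at that level on similar steps corrected the electronic energies. The electronic energies contain no zero-point energy, while a hydrogen moves in this step. Barriers count from the starting minimum, in gas-phase electronic energy. The step takes a climb of 8.0 kcal/mol to the saddle point. The barrier rests on a single initial conformer. The guess of 9.0 kcal/mol for the barrier lay 1.0 kcal/mol too high. The step ends 8.7 kcal/mol below its start, which leaves a return barrier of 16.7 kcal/mol. The guess for end minus start, -3.0 kcal/mol, lay 5.7 kcal/mol too high.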